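`CC(C)(C)[C@@H:5](C)[C:3](=O)[N:9]=[N+:2]=[N-:7]`

C5-C3 breaks, N9-N2 breaks and C5-N9 forms: that much can be read off `C[C@@H:5]([C:3](=O)[N:9]=[N+:2]=[N-:7])C(C)(C)C` and its products. C5 carries a hydrogen, a methyl group and a tert-butyl group, and it ends on N9 of the former azide group. C3-N9 rises to a double bond, giving the isocyanate `C[C@@H](N=C=O)C(C)(C)C`, and N2 and N7 leave as the nitrogen molecule `N#N`.

What has to be known before any height for this step means anything? Where the geometry came from, to begin with. The saddle point and the minima on both sides were optimised at B3LYP-D3(BJ)/def2-SVP in the gas phase, and every other level here is a single point on those geometries. Three questions stay open. How high is the saddle point at each level? What reaction energy does each level give? And how far does each level stand from the geometry's own?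

One convention comes first: barriers are counted from the reactant at its lowest located minimum; unless something else is named they are given in electronic energy, in the gas phase, at B3LYP-D3(BJ)/def2-SVP.

So what does the geometry's own level say? The calculation puts the saddle point at a barrier of 33.9 kcal/mol in electronic energy above the reactant at its lowest located minimum at B3LYP-D3(BJ)/def2-SVP in the gas phase. What then does a second basis set give for this saddle point? Its single point shows a barrier of 29.3 kcal/mol in electronic energy above the reactant at its lowest located minimum at B3LYP-D3(BJ)/6-31G(d)//B3LYP-D3(BJ)/def2-SVP in the gas phase. And a second functional on that basis set? There the calculation has a barrier of 30.7 kcal/mol in electronic energy above the reactant at its lowest located minimum at M06-2X/6-31G(d)//B3LYP-D3(BJ)/def2-SVP in the gas phase. The last level returns to the geometry's own basis set with a third functional, and its single point carries a barrier of 36.6 kcal/mol in electronic energy above the reactant at its lowest located minimum at ωB97X-D/def2-SVP//B3LYP-D3(BJ)/def2-SVP in the gas phase.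

Now the other end of the step, the separate products against the reactant. What stands there at each level? The geometry's own level has a -45.7 kcal/mol reaction energy in electronic energy between the separate, relaxed molecules of the two sides at B3LYP-D3(BJ)/def2-SVP in the gas phase. The second basis set has a -46.5 kcal/mol reaction energy in electronic energy between the separate, relaxed molecules of the two sides at B3LYP-D3(BJ)/6-31G(d)//B3LYP-D3(BJ)/def2-SVP in the gas phase. The second functional on that basis set brings a -51.3 kcal/mol reaction energy in electronic energy between the separate, relaxed molecules of the two sides at M06-2X/6-31G(d)//B3LYP-D3(BJ)/def2-SVP in the gas phase. The third functional brings a -48.0 kcal/mol reaction energy in electronic energy between the separate, relaxed molecules of the two sides at ωB97X-D/def2-SVP//B3LYP-D3(BJ)/def2-SVP in the gas phase.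

One question remains: how large is the shift in the barrier from the geometry's own level to each of the others? In electronic energy in the gas phase, the change from B3LYP-D3(BJ)/def2-SVP to B3LYP-D3(BJ)/6-31G(d)//B3LYP-D3(BJ)/def2-SVP lowers the barrier, counted from the reactant at its lowest located minimum, by 4.6 kcal/mol. For the next level, in electronic energy in the gas phase, the change from B3LYP-D3(BJ)/def2-SVP to M06-2X/6-31G(d)//B3LYP-D3(BJ)/def2-SVP lowers the barrier, counted from the reactant at its lowest located minimum, by 3.2 kcal/mol. And for the last, in electronic energy in the gas phase, the change from B3LYP-D3(BJ)/def2-SVP to ωB97X-D/def2-SVP//B3LYP-D3(BJ)/def2-SVP raises the barrier, counted from the reactant at its lowest located minimum, by 2.7 kcal/mol.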